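Bonds to track in `C[C:7](=[S:2])[O:4][c:3]1ccc(-c2ccc(Br)cc2)cc1>>C[C:7]([S:2][c:3]1ccc(-c2ccc(Br)cc2)cc1)=[O:4]`: C3-S2 forms and C3-O4 breaks. At C7 the drawing shows a swap: O4-C7 rises to a double bond, C7-S2 drops to a single bond. The methyl group on C7 stays put. C3 belongs to a benzene ring that carries a second benzene ring at the para position, and that outer ring bears the bromine. So C3 trades oxygen for sulfur as its partner, and both heteroatoms stay on C7.

The step drawn here, read from left to right, is a 1,3 shift of an aryl group from oxygen to sulfur in O-aryl thiono compounds.

What is the height of the saddle point between these two structures? Which kind of energy is that height quoted in, and how far does the number move from one kind to the next? From which point does the count start?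

Convention for what comes next: here the level is ωB97M-V/def2-TZVP//B3LYP-D3(BJ)/def2-SVP in the gas phase, energies are told in electronic energy and a barrier is measured from the reactant at its lowest located minimum, save where something else is named. The saddle point sits at a 43.7 kcal/mol barrier at ωB97M-V/def2-TZVP//B3LYP-D3(BJ)/def2-SVP in the gas phase, in electronic energy, above the reactant at its lowest located minimum. That is my reference number for everything below.

Now a walk through the kinds of energy, one correction at a time. With zero-point energy in, the calculation has a 42.0 kcal/mol barrier at ωB97M-V/def2-TZVP//B3LYP-D3(BJ)/def2-SVP in the gas phase, in electronic energy with zero-point energy, above the reactant at its lowest located minimum. The enthalpy of activation is the enthalpy of the saddle point minus that of the reactant, each being the electronic energy plus zero-point and thermal vibrational terms. For enthalpy I note a 41.9 kcal/mol barrier at ωB97M-V/def2-TZVP//B3LYP-D3(BJ)/def2-SVP in the gas phase, in enthalpy, above the reactant at its lowest located minimum.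

Free energy comes with choices, so each gets its own line in my notes. The harmonic treatment gives a 43.0 kcal/mol barrier at ωB97M-V/def2-TZVP//B3LYP-D3(BJ)/def2-SVP in the gas phase, in free energy (harmonic, 1 atm), above the reactant at its lowest located minimum. Switching the standard state brings a 43.0 kcal/mol barrier at ωB97M-V/def2-TZVP//B3LYP-D3(BJ)/def2-SVP in the gas phase, in free energy (harmonic, 1 M), above the reactant at its lowest located minimum. The low modes get their own treatment in a 42.4 kcal/mol barrier at ωB97M-V/def2-TZVP//B3LYP-D3(BJ)/def2-SVP in the gas phase, in free energy (low modes after Grimme, 1 atm), above the reactant at its lowest located minimum. Its counterpart with the other standard state is a 42.4 kcal/mol barrier at ωB97M-V/def2-TZVP//B3LYP-D3(BJ)/def2-SVP in the gas phase, in free energy (low modes after Grimme, 1 M), above the reactant at its lowest located minimum.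

Last question, the starting point. One molecule reacts here. Counting from the end of the path itself, the calculation has a 43.7 kcal/mol barrier at ωB97M-V/def2-TZVP//B3LYP-D3(BJ)/def2-SVP in the gas phase, in electronic energy, above the minimum at the reactant end of the path.

Where does the step lead? The step has a reaction energy of -12.1 kcal/mol at ωB97M-V/def2-TZVP//B3LYP-D3(BJ)/def2-SVP in the gas phase, in electronic energy, between the minima at the two ends of the path. The path has a reaction energy of -11.2 kcal/mol at B3LYP-D3(BJ)/def2-SVP in the gas phase, in electronic energy, between the minima at the two ends of the path.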